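The ring of reacting atoms at the saddle point of `CO[c:9]1o[cH:7][cH:1][cH:6]1.CCOC[CH:5]=[O:8]>>CCOC[C@H:5]1[C@:9]2(OC)O[C@@H:7]([CH:1]=[CH:6]2)[O:8]1` has six members: C9, C6, C1, C7, O8 and C5. In `CO[c:9]1[cH:6][cH:1][cH:7]o1`, the methoxy group stands on C9, and the ring oxygen joins C9 to C7. In `CCOC[CH:5]=[O:8]`, the aldehyde carbon C5 carries the ethoxymethyl group and is double-bonded to O8. Two bonds form: C9-C5 and C7-O8. C5-O8 drops to a single bond. C9-C6 and C1-C7 each drop to a single bond, and C6-C1 rises to a double bond. In the product, three bridges link C9 and C7: the ring oxygen, the pair C6 and C1, and the pair C5 and O8. The step drawn here, read from left to right, is a hetero-Diels-Alder reaction of a diene with a heterodienophile.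

How high is the barrier of this step? How far does that number differ from level to level when the structures stay the same? What does the reaction energy come to at each level? The saddle point and the minima on both sides were optimised at B3LYP-D3(BJ)/def2-SVP, and every other level in this account is a single point on those structures. Energies are given in electronic energy at B3LYP-D3(BJ)/def2-SVP in the gas phase and a barrier is counted from the separated molecules, unless something else is named.

The optimised structures themselves come with a barrier of 21.2 kcal/mol at B3LYP-D3(BJ)/def2-SVP in the gas phase, in electronic energy, above the separated molecules. A first single point on the saddle point and the separated molecules yields a barrier of 28.4 kcal/mol at B3LYP/6-31G(d)//B3LYP-D3(BJ)/def2-SVP in the gas phase, in electronic energy, above the separated molecules. The same atoms in the same positions then receive a barrier of 25.9 kcal/mol at B3LYP-D3(BJ)/def2-TZVP//B3LYP-D3(BJ)/def2-SVP in the gas phase, in electronic energy, above the separated molecules. The next name in the series brings a barrier of 22.1 kcal/mol at PBE0-D3(BJ)/def2-TZVP//B3LYP-D3(BJ)/def2-SVP in the gas phase, in electronic energy, above the separated molecules. The last two single points on this saddle point supply a barrier of 23.7 kcal/mol at ωB97X-D/def2-SVP//B3LYP-D3(BJ)/def2-SVP in the gas phase, in electronic energy, above the separated molecules. Its partner in the series, on the same structures, comes to a barrier of 27.7 kcal/mol at ωB97X-D/def2-TZVP//B3LYP-D3(BJ)/def2-SVP in the gas phase, in electronic energy, above the separated molecules.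

Now the two ends of the step, the bridged product against the two starting molecules. The optimised minima have a reaction energy of 1.5 kcal/mol at B3LYP-D3(BJ)/def2-SVP in the gas phase, in electronic energy, between the separate, relaxed molecules of the two sides. Single points on those minima begin with a reaction energy of 7.0 kcal/mol at B3LYP/6-31G(d)//B3LYP-D3(BJ)/def2-SVP in the gas phase, in electronic energy, between the separate, relaxed molecules of the two sides. The series continues with a reaction energy of 6.9 kcal/mol at B3LYP-D3(BJ)/def2-TZVP//B3LYP-D3(BJ)/def2-SVP in the gas phase, in electronic energy, between the separate, relaxed molecules of the two sides. For the same product and reactants, the calculation next arrives at a reaction energy of -1.7 kcal/mol at PBE0-D3(BJ)/def2-TZVP//B3LYP-D3(BJ)/def2-SVP in the gas phase, in electronic energy, between the separate, relaxed molecules of the two sides. The remaining two entries are a reaction energy of -2.0 kcal/mol at ωB97X-D/def2-SVP//B3LYP-D3(BJ)/def2-SVP in the gas phase, in electronic energy, between the separate, relaxed molecules of the two sides and a reaction energy of 2.8 kcal/mol at ωB97X-D/def2-TZVP//B3LYP-D3(BJ)/def2-SVP in the gas phase, in electronic energy, between the separate, relaxed molecules of the two sides.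

Each barrier can now be set against the value from the geometry's own level, in the same order of levels. Going from B3LYP-D3(BJ)/def2-SVP to B3LYP/6-31G(d)//B3LYP-D3(BJ)/def2-SVP, in electronic energy in the gas phase, raises the barrier, counted from the separated molecules, by 7.2 kcal/mol. Next, going from B3LYP-D3(BJ)/def2-SVP to B3LYP-D3(BJ)/def2-TZVP//B3LYP-D3(BJ)/def2-SVP, in electronic energy in the gas phase, raises the barrier, counted from the separated molecules, by 4.7 kcal/mol. For the following single point, going from B3LYP-D3(BJ)/def2-SVP to PBE0-D3(BJ)/def2-TZVP//B3LYP-D3(BJ)/def2-SVP, in electronic energy in the gas phase, moves the barrier, counted from the separated molecules, by 0.9 kcal/mol: the two values count as about the same. Then, going from B3LYP-D3(BJ)/def2-SVP to ωB97X-D/def2-SVP//B3LYP-D3(BJ)/def2-SVP, in electronic energy in the gas phase, raises the barrier, counted from the separated molecules, by 2.5 kcal/mol. Finally, going from B3LYP-D3(BJ)/def2-SVP to ωB97X-D/def2-TZVP//B3LYP-D3(BJ)/def2-SVP, in electronic energy in the gas phase, raises the barrier, counted from the separated molecules, by 6.5 kcal/mol. Outside that comparison, ωB97M-V/def2-TZVP, which benchmarks usually find more accurate, gives this step a reaction energy of -2.0 kcal/mol on the same geometries. Whether the step is uphill or downhill therefore depends on the level.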